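Start with the groups in `CC(C)O[C@@H:3]1[C:4](C)=[CH:8][S:5]1>>CC(C)O/[CH:3]=[C:4](\C)[CH:8]=[S:5]`. C3 carries an isopropoxy group through its oxygen, plus one hydrogen, and it is the one saturated carbon in the ring. C4 carries a methyl group and C8 carries one hydrogen, and these two carbons share the ring double bond. S5 has no substituent at all: it is joined to C3 on one side and to C8 on the other. So the reactant is a four-membered ring of one sulfur and three carbons, with the isopropoxy group on a carbon next to sulfur.

Now look across the arrow. The product `C/[C:4]([CH:8]=[S:5])=[CH:3]\OC(C)C` has no ring. It is an open chain that runs C3, C4, C8, S5, with a double bond at each end and a single bond in the middle. The isopropoxy group stays on C3 and the methyl group stays on C4. No hydrogen changes its place, and nothing enters or leaves, so reactant and product are isomers: one molecule simply opens up.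

Going through the bonds one by one, S5-C3 breaks, and that is the one bond lost outright. The rest is a change of bond order along the chain: C4-C3 rises to a double bond, C8-C4 drops to a single bond, and S5-C8 rises to a double bond. One end of the product is therefore a carbon-sulfur double bond, and the other is a carbon-carbon double bond bearing the isopropoxy group.

How high is the climb for this opening?

Each number in a solvent rests on single points at the gas-phase geometries, in electronic energy at B3LYP-D3(BJ)/def2-SVP, and is set against the gas phase; the barrier is counted from the minimum at the reactant end of the path; up to 0.5 kcal/mol counts as about the same. For the opening of the ring, the calculation finds a barrier of 8.7 kcal/mol in the gas phase. The step in question remains the one that breaks S5-C3. The conductor-like model lowers the barrier by 2.6 kcal/mol in acetonitrile and lowers it by 1.3 kcal/mol in toluene. SMD lowers the barrier by 2.7 kcal/mol in acetonitrile and lowers it by 1.5 kcal/mol in toluene. The conductor-like model and SMD lie within 0.5 kcal/mol of each other in the barrier, for each solvent. The charges are IAO charges. The labelled atoms are C3, C4, C8 and S5, the ring atoms of the reactant as drawn: at them S5-C3 breaks, C4-C3 rises to a double bond, C8-C4 drops to a single bond and S5-C8 rises to a double bond. The labelled atoms bear 0.31 e more charge, whatever its sign, at the transition state than at the reactant end of the path. In every 100 steps computed alike whose labelled atoms bear over 0.10 e more charge, signs aside, at the transition state, acetonitrile in the conductor-like model lowers the barrier in 64, raises it in 16 and leaves it about the same in 20: this step belongs to the 64 with the lower barrier; in SMD acetonitrile lowers this step's barrier.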